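Frontier orbitals of the two partners to start with, and the drawn step to hold them against: `C1CC1[N+:6](=[CH2:5])[O-:7].CC/[CH:3]=[N:1]/C>>CC[C@@H:3]1[CH2:5][N:6](C2CC2)[O:7][N:1]1C`. For the record, partner A is `[CH2:5]=[N+:6]([O-:7])C1CC1`, which bears C5, N6 and O7, and partner B is `CC/[CH:3]=[N:1]/C`, which bears N1 and C3. Partner A has the HOMO of partner A at -6.1 eV at B3LYP-D3(BJ)/def2-SVP and the LUMO of partner A at -0.7 eV at B3LYP-D3(BJ)/def2-SVP. Partner B has the HOMO of partner B at -6.7 eV at B3LYP-D3(BJ)/def2-SVP and the LUMO of partner B at 0.0 eV at B3LYP-D3(BJ)/def2-SVP. Which filled orbital sits closer to which empty one across the pair? The gap from the HOMO of partner A to the LUMO of partner B at B3LYP-D3(BJ)/def2-SVP, 6.2 eV, and the gap from the HOMO of partner B to the LUMO of partner A at B3LYP-D3(BJ)/def2-SVP, 6.0 eV, are about the same.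

The step drawn here, read from left to right, is a 1,3-dipolar cycloaddition of a nitrone to an imine. This way round is one of two ways in which these two partners could add; calculation alone does not settle which way such partners take in an experiment.

Now the structures, atom by atom. In partner A, C5 is a methylene end, double-bonded to N6. N6 carries the formal plus charge and the cyclopropyl ring, and O7 carries the formal minus charge. In partner B, C3 bears the ethyl group and N1 bears the methyl group, with a double bond between them. Two bonds form: C5-C3 and O7-N1. C5-N6 drops to a single bond, and C3-N1 drops to a single bond. The product is a five-membered ring. Open questions for the saddle point: how long are the new bonds there, how far has each come, and where does the structure lie between the two ends? And then, how high is the climb, and where does the step finish?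

Geometry comes next. The transition state is endo. The optimised structure has 1.88 Å for C5-C3 and 2.22 Å for O7-N1 at the transition state. The closed ring carries C5-C3 at 1.56 Å at the product end of the path and O7-N1 at 1.52 Å.

Lengths alone leave the progress of each bond open. For what comes next, by bond order is meant the Wiberg bond order in the IAO basis, by charge the IAO charge, at B3LYP-D3(BJ)/def2-SVP. The two new bonds carry a bond order of 0.57 for C5-C3 at the transition state and a bond order of 0.31 for O7-N1. The two drawn double bonds carry a bond order of 1.23 for C5-N6 and a bond order of 1.41 for C3-N1. Which new bond has come further? C5-C3 has made 59% of its change in bond order, and O7-N1 has made 35% of its change in bond order. At the transition state, C5-C3 is further along than O7-N1. Taking the pair as one, the two forming bonds have made 47% of their change in bond order on average at the transition state. Where does that place the saddle point? The transition state is central, and the path has a single stage.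

Back to the orbital question: which partner gives electrons? Partner A has given up 0.09 e of charge at the transition state, and partner B has taken up 0.09 e of charge at the transition state.

Energies now. Convention for these notes: what follows is electronic energy with zero-point energy at B3LYP-D3(BJ)/def2-TZVP on geometries from B3LYP-D3(BJ)/def2-SVP in the gas phase, with each barrier counted from the complex of the two partners, wherever nothing else is named. How high is the climb? The calculation gives a 27.1 kcal/mol barrier above the complex of the two partners, in electronic energy with zero-point energy at B3LYP-D3(BJ)/def2-TZVP//B3LYP-D3(BJ)/def2-SVP in the gas phase. What does it cost to bend each partner into shape? The electronic distortion energy of partner B at B3LYP-D3(BJ)/def2-SVP in the gas phase, 17.7 kcal/mol, is smaller than that of partner A, 18.8 kcal/mol. How does that cost meet the attraction between the partners? The 18.8 kcal/mol of electronic energy to distort partner A, the 17.7 kcal/mol of electronic energy to distort partner B and the electronic interaction energy of -20.3 kcal/mol between them add up to the barrier of 16.2 kcal/mol in electronic energy above the separated molecules at B3LYP-D3(BJ)/def2-SVP in the gas phase. Where does the step finish? It closes with a reaction energy that comes to 19.5 kcal/mol between the minima at the two ends of the path, in electronic energy with zero-point energy at B3LYP-D3(BJ)/def2-TZVP//B3LYP-D3(BJ)/def2-SVP in the gas phase. On the same geometries the more reliable ωB97M-V/def2-TZVP puts this step's reaction energy about 10 kcal/mol lower than B3LYP-D3(BJ)/def2-TZVP does, which would make it about +10 kcal/mol with zero-point energy.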